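The bonds to be made and broken can be read from the drawing: `O=C1CC[N+:3](=[CH2:4])[N-:7]1.COC[C:1](C)=[CH2:5]>>COC[C@@:1]1(C)[CH2:4][N:3]2CCC(=O)[N:7]2[CH2:5]1`. Two bonds form, C4-C1 and N7-C5. C4 is the methylene end on the positively charged nitrogen N3, and N7 is the negatively charged ring nitrogen, which stands next to the carbonyl carbon. On the alkene, C1 bears the methyl group and the methoxymethyl group, while C5 is the methylene end. C4-N3 drops to a single bond, and C1-C5 drops to a single bond. In the drawn product, C1, C4, N3, N7 and C5 make up a new five-membered ring, which shares N3 and N7 with the old one. The step drawn here, read from left to right, is a 1,3-dipolar cycloaddition of an azomethine imine to an alkene.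

A sceptic has to ask what can be known about this step. How high is its barrier? Is there one answer to that, or one for each level? And what does each level give for the reaction energy? The saddle point, which has the endo shape, and the minima on both sides were optimised at B3LYP-D3(BJ)/def2-SVP. Each other level here is a single point on those structures.

What has to be known before any energy is the setting, unless another is named: electronic energy, B3LYP-D3(BJ)/def2-SVP, the gas phase, with a barrier measured from the separated molecules. On that footing the step has a barrier that comes to 8.2 kcal/mol above the separated molecules, in electronic energy at B3LYP-D3(BJ)/def2-SVP in the gas phase. Now the other functional on the def2-SVP basis set: what does its single point give? The answer is a barrier that comes to 6.6 kcal/mol above the separated molecules, in electronic energy at PBE0-D3(BJ)/def2-SVP//B3LYP-D3(BJ)/def2-SVP in the gas phase. The remaining level has its own functional and its own basis set, and the saddle point there has a barrier that comes to 12.0 kcal/mol above the separated molecules, in electronic energy at ωB97X-D/6-311+G(d,p)//B3LYP-D3(BJ)/def2-SVP in the gas phase.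

The two ends of the step still have to be asked about. The level of the geometry gives a reaction energy of -43.1 kcal/mol between the separate, relaxed molecules of the two sides, in electronic energy at B3LYP-D3(BJ)/def2-SVP in the gas phase. The single point with the second functional gives a reaction energy of -52.5 kcal/mol between the separate, relaxed molecules of the two sides, in electronic energy at PBE0-D3(BJ)/def2-SVP//B3LYP-D3(BJ)/def2-SVP in the gas phase. The third level gives a reaction energy of -46.2 kcal/mol between the separate, relaxed molecules of the two sides, in electronic energy at ωB97X-D/6-311+G(d,p)//B3LYP-D3(BJ)/def2-SVP in the gas phase.

One question remains: how far, and in which direction, does each barrier stand from the one at the level of the geometry? Taking the levels in the same order, going from B3LYP-D3(BJ)/def2-SVP to PBE0-D3(BJ)/def2-SVP//B3LYP-D3(BJ)/def2-SVP, in electronic energy in the gas phase, lowers the barrier, counted from the separated molecules, by 1.6 kcal/mol. For the third level, going from B3LYP-D3(BJ)/def2-SVP to ωB97X-D/6-311+G(d,p)//B3LYP-D3(BJ)/def2-SVP, in electronic energy in the gas phase, raises the barrier, counted from the separated molecules, by 3.8 kcal/mol.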